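Which way round does diazomethane add to this alkene, and how high is the barrier each way?

Good question, and we can begin with the drawing alone. The alkene is `C[C:4](C)=[CH:7]C1CCC1`. Its double bond joins C4 and C7. C4 carries two methyl groups and no hydrogen, while C7 carries one hydrogen and a cyclobutyl ring. The two ends of the double bond therefore carry different groups. The partner is `[CH2:6]=[N+:2]=[N-:3]`, a chain of three atoms: C6 with its two hydrogens, then the central N2, then the terminal N3. With labels on the reacting atoms, one of the possible reactions is `[CH2:6]=[N+:2]=[N-:3].C[C:4](C)=[CH:7]C1CCC1>>C[C:4]1(C)[CH2:6][N:2]=[N:3][C@@H:7]1C1CCC1`.

Now look at the two ends of the chain, C6 and N3. Each must find a partner on the alkene, and there are exactly two ways to pair them. On the path named methyl-bearing carbon at carbon, C6-C4 forms and N3-C7 forms, giving `C[C:4]1(C)[CH2:6][N:2]=[N:3][C@@H:7]1C1CCC1`. On the path named methyl-bearing carbon at nitrogen, C6-C7 forms and N3-C4 forms, giving `C[C:4]1(C)[N:3]=[N:2][CH2:6][C@@H:7]1C1CCC1`. In both cases C4-C7 drops to a single bond and C6-N2 drops to a single bond, and each product is a five-membered ring. In one product the carbon with the two methyl groups has C6 as its neighbour, and in the other it has N3.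

What would one expect from the structures alone? The forecaster reasoned that C6 and its two hydrogens would be pushed against the two methyl groups if C6 bonded to C4. The forecaster thought that the slim nitrogen end N3 would sit at C4 with less trouble. It reasoned that the filled orbital of the alkene would have its largest coefficient on C7, and that the empty orbital of diazomethane would be largest on carbon. The forecaster expected that the path with N3 at C4 would have the lower barrier. The forecaster judged that an alkene with only alkyl groups would show a weak electronic bias, and that this would keep the gap from being large.

Here the level is ωB97M-V/def2-TZVP//B3LYP-D3(BJ)/def2-SVP in the gas phase, energies are told in electronic energy and a barrier is measured from the separated molecules, save where something else is named. The blind forecast that the methyl-bearing carbon at nitrogen path would have the lower barrier holds: the barrier in electronic energy above the separated molecules at ωB97M-V/def2-TZVP//B3LYP-D3(BJ)/def2-SVP in the gas phase on the methyl-bearing carbon at carbon path, 19.7 kcal/mol, is higher than that on the methyl-bearing carbon at nitrogen path, 18.1 kcal/mol. On the size of the gap, the blind forecast of 3.0 kcal/mol for the gap by which the methyl-bearing carbon at nitrogen path would lie below the other, both barriers taken in electronic energy above the separated molecules at ωB97M-V/def2-TZVP//B3LYP-D3(BJ)/def2-SVP in the gas phase, came out 1.4 kcal/mol too large, which counts as a hit.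

Now let us walk each path to its transition state. At each of them the reacting atoms form a ring of five atoms. On the path that pairs C6 with C4, the saddle point shows lengths of 2.24 Å for C6-C4 and 2.31 Å for N3-C7 at the transition state of the methyl-bearing carbon at carbon path. On the path that pairs C6 with C7, the saddle point shows lengths of 2.26 Å for C6-C7 and 2.30 Å for N3-C4 at the transition state of the methyl-bearing carbon at nitrogen path.

How far have those bonds come? For that question, the bond orders are of Wiberg's kind, in the IAO basis, at B3LYP-D3(BJ)/def2-SVP. The transition state is early in both paths. The two paths are about the same in the mean share of their change in bond order that the two forming bonds have made and the synchronicity, all at the transition state.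

Where, then, do the two paths stand against each other? The methyl-bearing carbon at nitrogen path is favoured over the methyl-bearing carbon at carbon path, of the paths computed: the barrier in electronic energy above the separated molecules at ωB97M-V/def2-TZVP//B3LYP-D3(BJ)/def2-SVP in the gas phase of the methyl-bearing carbon at nitrogen path lies 1.6 kcal/mol below that of the methyl-bearing carbon at carbon path.

Next, look at the other end of each path, the products. On that side, the reaction energy in electronic energy between the separate, relaxed molecules of the two sides at ωB97M-V/def2-TZVP//B3LYP-D3(BJ)/def2-SVP in the gas phase on the methyl-bearing carbon at nitrogen path, -40.2 kcal/mol, is lower than that on the methyl-bearing carbon at carbon path, -38.6 kcal/mol.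

Finally, compare the barriers at the level of the geometries themselves: the barrier in electronic energy above the separated molecules at B3LYP-D3(BJ)/def2-SVP in the gas phase on the methyl-bearing carbon at nitrogen path, 14.4 kcal/mol, is lower than that on the methyl-bearing carbon at carbon path, 15.9 kcal/mol.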